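Which bonds have to be made and changed in `N[c:9]1[n:5]o[c:6](N)[cH:1]1>>N[C:9]1=[CH:1][C:6]2(N)O[N:5]12`, given that C6-N5 is the one new bond and that C6-C1, C9-C1 and C9-N5 change their order, and what barrier does the step carry?

This step is classed by the bonds that change in it: a carbon-nitrogen bond forms, an aromatic carbon-carbon bond becomes a double bond, an aromatic carbon-carbon bond becomes a single bond, an aromatic carbon-nitrogen bond becomes a single bond, an aromatic carbon-oxygen bond becomes a single bond and an aromatic nitrogen-oxygen bond becomes a single bond; the other members are steps that start from one molecule, taken from two public data sets and computed anew, that share this pattern. The sorting looks at the changing bonds and at which of them share an atom, at nothing beyond in the molecule; the members hold up to 10 non-hydrogen atoms.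

The reactant `N[c:9]1[cH:1][c:6](N)o[n:5]1` is a single five-membered ring of three carbons, one nitrogen and one oxygen. Read round the ring, the atoms are C9, N5, the ring oxygen, C6 and C1, and C1 closes back to C9. C9 bears an amino group and stands next to N5. C6 bears the second amino group and stands next to the ring oxygen. C1, between the two amino-bearing carbons, bears the one hydrogen on the ring, and N5 bears no substituent. The ring oxygen stands between C6 and N5 and is bonded to both, and these two atoms have no bond to each other in the reactant. Neither molecule carries a formal charge, and the step leads from this one molecule to one isomer of it, `N[C:9]1=[CH:1][C:6]2(N)O[N:5]12`. C6-N5 forms, C6-C1 drops to a single bond, C9-C1 rises to a double bond, and C9-N5 drops to a single bond. New in the product are two fused rings that share C6-N5: a three-membered ring of C6, N5 and the oxygen, and a four-membered ring of C6, C1, C9 and N5. C6 now bears four single bonds, to its amino group, the oxygen, C1 and N5, and N5 now bears three, to the oxygen, C6 and C9.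

The two barriers are taken from the minimum at the reactant end of the path; one level serves throughout, B3LYP-D3(BJ)/def2-SVP, for geometries and harmonic frequencies too; free energies are for an ideal gas at 1 atm, 298.15 K; in this class one molecule passes through the saddle point. From electronic to Gibbs free energy a barrier adds three changes: zero-point energy, thermal enthalpy, and entropy times minus the temperature. The electronic barrier of this step, 73.9 kcal/mol, becomes 71.3 kcal/mol in free energy: the correction amounts to -2.6 kcal/mol. The entropy term alone comes to -0.1 kcal/mol: a single molecule keeps its translation and nearly all its rotation on the way to the saddle point. 32 steps counted for the class: a median correction of -3.5 kcal/mol, four in five between -4.0 kcal/mol and -2.4 kcal/mol; this step's correction lies inside that range. To estimate a further step of this class, take 3.5 kcal/mol off its electronic barrier and expect to be within 1.1 kcal/mol, as for at least four in five counted steps. The rule's answer for this step is 70.4 kcal/mol, the calculated barrier 71.3 kcal/mol; they part by 0.9 kcal/mol: inside the margin.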